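`C[S@@H+:6][Si-:1](c1c(F)c(F)c(F)c(F)c1F)c1c(F)c(F)c(F)c(F)c1F`

We have to make Si1-H6 and we have to break S6-H6. Let us write the step down as drawn, left to right, and keep it in view while we talk: `C[S@@H+:6][Si-:1](c1c(F)c(F)c(F)c(F)c1F)c1c(F)c(F)c(F)c(F)c1F>>C[S:6][SiH:1](c1c(F)c(F)c(F)c(F)c1F)c1c(F)c(F)c(F)c(F)c1F`. As drawn, from left to right, this step is a shift of a hydrogen from sulfur to silicon in the Lewis adduct of a silylene with a single thiol molecule, the second half of the insertion into the S-H bond, computed in the gas phase.

Now let us read the left side atom by atom. S6 carries a methyl group, the hydrogen H6 and Si1, and it bears a formal positive charge. Si1 carries two pentafluorophenyl rings and S6, and it bears a formal negative charge. The left side is therefore neutral overall, with its two formal charges on neighbouring atoms.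

On the right side those formal charges are gone. S6 carries its methyl group and Si1, while Si1 carries the former H6, S6 and the two rings. The methyl group and the rings stay where they are, and Si1 and S6 are joined on both sides as well. H6 changes its partner: it starts on S6 and ends on Si1, the neighbouring atom. That one hydrogen between S6 and Si1 is what we want to follow.

Before we put a number on anything, we fix our terms. Unless something else is named, an energy here is an electronic energy at B3LYP-D3(BJ)/def2-SVP in the gas phase and a barrier is counted from the minimum at the reactant end of the path. In the same way, by bond order is meant the Wiberg bond order in the IAO basis, by charge the IAO charge. The path has a single stage.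

We walk along that path from the reactant end toward the product end with H6 in view. Where on the way from S6 to Si1 does the transition state lie? The transition state comes at 60% of the stretch of the path in which the bonds change.

How high does the top of that climb stand? The climb comes out as a 20.9 kcal/mol barrier in electronic energy above the minimum at the reactant end of the path at B3LYP-D3(BJ)/def2-SVP in the gas phase. Beside it stands a 23.5 kcal/mol barrier in electronic energy above the minimum at the reactant end of the path at ωB97M-V/def2-TZVP//B3LYP-D3(BJ)/def2-SVP in the gas phase.

What do the distances from H6 to Si1 and to S6 look like at that top? The point at 60% of the stretch of the path in which the bonds change has an electronic energy at B3LYP-D3(BJ)/def2-SVP in the gas phase of 20.9 kcal/mol above the minimum at the reactant end of the path, with 1.65 Å for Si1-H6 (bond order 0.52), 1.63 Å for S6-H6 (0.44).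

Is this transition state early, central or late by bond order? At the transition state the two forming and breaking bonds stand, on average, at 57% of their change in bond order; under 40% counts as early and over 60% as late, so it is central; the per cent of the stretch measures something else, the place on the way.

Then we look again at H6 between Si1 and S6: the point at 91% of the stretch of the path in which the bonds change has an electronic energy at B3LYP-D3(BJ)/def2-SVP in the gas phase of 15.1 kcal/mol above the minimum at the reactant end of the path, with 1.51 Å for Si1-H6 (bond order 0.82), 1.98 Å for S6-H6 (0.14).

The point at 91% of that stretch is not the path's end: its energy stands 54.5 kcal/mol above the minimum at the product end of the path. For the whole step we have a reaction energy that comes to -39.4 kcal/mol in electronic energy between the minima at the two ends of the path at B3LYP-D3(BJ)/def2-SVP in the gas phase.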